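What can be read off before any calculation? In the drawn reaction `CC(C)(C)[CH:8]=[N+:9]=[N-:2].COC(=O)C[C:3]#[CH:6]>>COC(=O)C[C:3]1=[CH:6][N:2]=[N:9][C@@H:8]1C(C)(C)C`, the diazo carbon C8 carries a tert-butyl group and a hydrogen. In the other member, `[CH2:8]=[N+:9]=[N-:2]` has a second hydrogen in that place, and the alkyne partner stays the same. That partner is `[CH:6]#[C:3]CC(=O)OC`: C3 bears a methylene chain ending in the ester group, and C6 bears a hydrogen. Two bonds form, C8-C3 and N2-C6, and the product ring holds five atoms: C8, N9, N2, C6 and C3. The change therefore sits directly on an atom that gains a bond, and the carbon across that new bond carries the chain.

What would one make of this from the structures alone? The forecaster thought that the tert-butyl group would stand in the way of the chain on C3 as C8 came close. It reasoned that the hydrogen member would meet nothing of the kind. The forecaster expected the hydrogen member to have the lower barrier, with the tert-butyl member above it by a clear gap.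

Unless something else is named, an energy here is an electronic energy at ωB97M-V/def2-TZVP on geometries from B3LYP-D3(BJ)/def2-SVP in the gas phase and a barrier is counted from the separated molecules. The blind forecast that the hydrogen member would have the lower barrier does not hold: the barrier in electronic energy above the separated molecules at ωB97M-V/def2-TZVP//B3LYP-D3(BJ)/def2-SVP in the gas phase for the tert-butyl member, 15.1 kcal/mol, is lower than that for the hydrogen member, 16.2 kcal/mol. On the size of the difference, the blind forecast of 4.0 kcal/mol for the gap by which the hydrogen member would lie below the other, both barriers taken in electronic energy above the separated molecules at ωB97M-V/def2-TZVP//B3LYP-D3(BJ)/def2-SVP in the gas phase, came out 5.1 kcal/mol too large. What exactly does the one change do, then, from member to member? The barrier in electronic energy above the separated molecules at ωB97M-V/def2-TZVP//B3LYP-D3(BJ)/def2-SVP in the gas phase of the tert-butyl member lies 1.1 kcal/mol below that of the hydrogen member.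

A sceptic cannot stop at one energy difference. What has to be known next is the geometry at each saddle point, one bond at a time. The bond orders are of Wiberg's kind, in the IAO basis, at B3LYP-D3(BJ)/def2-SVP. How far has each forming bond come, as a share of its change in bond order? The two members are about the same in the share of its change in bond order that C8-C3 has made and the share of its change in bond order that N2-C6 has made, all at the transition state. And where on the path does the saddle point stand? The transition state is early in both members.

The changed group stands on C8, so the bond to question next is C8-C3. What length does it have in each member? In the optimised structures, C8-C3 at the transition state of the tert-butyl member, 2.31 Å, is longer than that bond at the transition state of the hydrogen member, 2.23 Å. The other forming bond, N2-C6, has no changed group on either of its atoms. Does its length differ as well? N2-C6 at the transition state of the hydrogen member, 2.35 Å, is longer than that bond at the transition state of the tert-butyl member, 2.27 Å.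

Where does each member end up once the ring is closed? Computed for the finished step, the reaction energy in electronic energy between the separate, relaxed molecules of the two sides at ωB97M-V/def2-TZVP//B3LYP-D3(BJ)/def2-SVP in the gas phase for the hydrogen member, -58.3 kcal/mol, is higher than that for the tert-butyl member, -60.5 kcal/mol.

Which of the two distances at the transition state goes with the barrier in this pair?

In this pair the lower barrier in electronic energy above the separated molecules at ωB97M-V/def2-TZVP//B3LYP-D3(BJ)/def2-SVP in the gas phase goes with the shorter N2-C6 distance at the transition state.

There remains the level of the geometries. In the calculation, the barrier in electronic energy above the separated molecules at B3LYP-D3(BJ)/def2-SVP in the gas phase for the hydrogen member, 12.1 kcal/mol, is higher than that for the tert-butyl member, 10.7 kcal/mol.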